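Bonds to make and break in `COC(=O)[CH:8]=[N+:2]=[N-:9].N#C[C:7]#[C:5]C#N>>COC(=O)[C@@H:8]1[N:2]=[N:9][C:5](C#N)=[C:7]1C#N`: C8-C7 and N9-C5 form, and no bond breaks outright. C8-N2 drops to a single bond and C7-C5 drops to a double bond. N2-N9 is drawn as a double bond in `COC(=O)C=[N+]=[N-]` and again in `COC(=O)[C@@H]1N=NC(C#N)=C1C#N`.

Left partner, methyl diazoacetate: C8 carries one hydrogen and the ester group and is joined to N2, N2 is joined to the end nitrogen N9, and the drawing puts a formal plus on N2 and a formal minus on N9. Right partner, dicyanoacetylene: C7 and C5 are joined by a triple bond, and each carries one cyano group. Swap the labels C7 and C5 and the molecule is unchanged as drawn, so there is one way to connect the partners: whichever alkyne carbon C8 takes, the other one goes to N9, and the same constitution comes out.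

Now count neighbours, atom by atom. C8 goes from three neighbours to four: the hydrogen, the ester carbon, N2 and now C7. N9 goes from one neighbour to two, N2 and C5. C7 and C5 each go from two neighbours to three, the new one being C8 for C7 and N9 for C5. N2 keeps the same two neighbours, C8 and N9.

Walk round the product: C8, N2, N9, C5, C7 and back to C8, a five-membered ring. C8 is the one ring atom with a hydrogen, and it is drawn with a defined configuration. The product carries no formal charges. Every atom of both partners ends up in it, so nothing leaves. The ester group and both cyano groups stay on the atoms that carried them.

Both new bonds belong to the same step: at the saddle point the reacting atoms form a ring of five atoms, and the ester carbonyl group is s-cis to the reacting C8-N2 double bond.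

Energies are electronic, at B3LYP-D3(BJ)/def2-SVP; the barrier is counted from the complex of the two partners; each number in a solvent rests on single points at the gas-phase geometries and is set against the gas phase; 0.5 kcal/mol or less counts as about the same.

For this step the calculation gives a barrier of 17.7 kcal/mol in the gas phase.

In acetonitrile the conductor-like model lowers the barrier by 3.5 kcal/mol and SMD lowers it by 3.6 kcal/mol.

In toluene the conductor-like model lowers the barrier by 1.9 kcal/mol and SMD lowers it by 1.4 kcal/mol.

In the conductor-like model the barrier comes out 1.6 kcal/mol lower in acetonitrile than in toluene.

Charges are IAO charges.

The labelled atoms are C8, N2 and N9 of the diazo unit and C5 and C7 of the alkyne unit: at them C8-C7 and N9-C5 form, C8-N2 drops to a single bond, C7-C5 drops to a double bond, and N2-N9 is the bond drawn double on both sides.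

The labelled atoms bear 0.19 e less charge, whatever its sign, at the transition state than at the reactant end of the path.

In every 100 steps computed alike whose labelled atoms bear over 0.10 e less charge, signs aside, at the transition state, acetonitrile in the conductor-like model lowers the barrier in 31, raises it in 32 and leaves it about the same in 37: this step belongs to the 31 with the lower barrier; in SMD acetonitrile lowers this step's barrier.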